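Student: If somebody sees only the drawn molecules of this cycloaddition, how near can they come to the barrier and to the geometry at the top of it?

Let us begin with what the forecaster had in hand. It had the drawn structures, the list of bonds that change, the level of theory, the medium and the questions. It had no number from the calculation. The whole reaction is `Br[c:8]1[cH:2][cH:3]o[cH:5]1.N#C/[CH:4]=[CH:1]/Cl>>N#C[C@H:4]1[C@H:3]2O[C@H:5]([C:8](Br)=[CH:2]2)[C@@H:1]1Cl`, and partner A is `Br[c:8]1[cH:2][cH:3]o[cH:5]1`, which bears C2, C3, C5 and C8, and partner B is `N#C/[CH:4]=[CH:1]/Cl`, which bears C1 and C4. Reading the drawing, C3-C4 forms and C5-C1 forms, and the oxygen of the five-membered ring ends up as a bridge in the product. The bromine stands on C8, next to C5. The cyano group stands on C4 and the chlorine on C1.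

Now the reasoning. The forecaster reasoned that the cyano group on C4 polarizes the double bond of partner B, so that C1 should be the more electrophilic end. It therefore expected partner A to engage C1 more strongly, and it expected C5-C1 to be the shorter of the two new bonds at the transition state. The forecaster thought that the chlorine on C1 would not reverse this polarization. The forecaster judged that the ring would be roughly midway in its formation, so the transition state should be central. For the barrier, the forecaster argued that the five-membered ring must give up its cyclic stabilization, and it expected the halogens on both partners to push the value up slightly.

Then the calculation. The reacting atoms form a ring of six atoms at the exo saddle point, which has a single imaginary frequency of 531i cm-1. The optimised structure has C3-C4 measuring 2.29 Å at the transition state. On this distance, the forecast of 2.35 Å for C3-C4 is 0.06 Å longer than the calculated value and counts as a hit. The other new bond appears as C5-C1 measuring 1.99 Å. The forecast of 2.15 Å for C5-C1 is 0.16 Å longer than the calculated value.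

How far have the two bonds come? A convention is needed here: by bond order is meant the Wiberg bond order in the IAO basis, by charge the IAO charge, at B3LYP-D3(BJ)/def2-SVP. In these terms C3-C4 has covered 36% of the way to its product bond order at the transition state, while C5-C1 has covered 54% of the way to its product bond order. Averaged, the two forming bonds have made 45% of their change in bond order on average. As to where the saddle point lies along the path, the blind forecast that the transition state would be central holds: this is a central transition state.

The energy is left. Its convention is this: barriers are counted from the separated molecules; unless something else is named they are given in electronic energy, in the gas phase, at ωB97M-V/def2-TZVP//B3LYP-D3(BJ)/def2-SVP. The climb comes out as a 20.7 kcal/mol barrier in electronic energy above the separated molecules at ωB97M-V/def2-TZVP//B3LYP-D3(BJ)/def2-SVP in the gas phase. For that height, the blind forecast of 21.0 kcal/mol for the barrier in electronic energy above the separated molecules at ωB97M-V/def2-TZVP//B3LYP-D3(BJ)/def2-SVP in the gas phase lies 0.3 kcal/mol over the calculated value and counts as a hit.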